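`C[C@H:9]1[CH:5]=[C:6](c2ccncc2)[O:7]1>>C/[CH:9]=[CH:5]/[C:6](c1ccncc1)=[O:7]`

`C[Si](C)(C)C[C:6]1=[CH:5][C@H:9](C)[O:7]1>>C[Si](C)(C)C[C:6](/[CH:5]=[CH:9]/C)=[O:7]`

The pair shown is made of two reactions of a single class: from left to right as drawn, a four-electron ring opening of a 2H-oxete each time.

Only the group on C6 is changed: the 4-pyridyl member carries a pyridine ring there, joined through the ring carbon para to the nitrogen, and the (trimethylsilyl)methyl member carries a methylene carbon that bears the trimethylsilyl group. On the left-hand side of each reaction stands a four-membered ring of O7, C6, C5 and C9, with a double bond between C6 and C5 and a methyl group on the stereocentre C9. On the right-hand side stands an open-chain ketone, with O7 as the carbonyl oxygen on C6 and an E double bond between C5 and C9. In both reactions, O7-C9 breaks. O7-C6 rises to a double bond, C5-C9 rises to a double bond, and C6-C5 drops to a single bond. The changed group sits directly on C6, an atom whose bonds change: on a ring carbon on the left-hand side, on the carbonyl carbon on the right-hand side. On both sides, C5 and O7 stand next to the carbon that bears the group, and C9 stands further off.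

Which member has the lower, that is the more negative, reaction energy is said only for differences above 1.0 kcal/mol; the reaction energies compared come from the single level B3LYP-D3(BJ)/def2-SVP, for the gas phase; the four numbers rest on the structures optimised at B3LYP-D3(BJ)/def2-SVP, on which the harmonic frequencies are computed at the same level; either member's reaction energy is a difference between the reactant and the product, each at its lowest located minimum: right-hand side less left-hand side; free energy is meant at 298.15 K, with each molecule as an ideal gas at 1 atm.

The 4-pyridyl member has a reaction energy of -25.6 kcal/mol in electronic energy, the (trimethylsilyl)methyl member one of -28.2 kcal/mol; the (trimethylsilyl)methyl member's reaction energy is the lower of the two, by 2.6 kcal/mol.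

In free energy, -27.1 kcal/mol is computed as the reaction energy of the 4-pyridyl member, -29.3 kcal/mol as that of the (trimethylsilyl)methyl member, so that the (trimethylsilyl)methyl member lies 2.2 kcal/mol lower.

On paper, the (trimethylsilyl)methyl member's reaction forwards and the 4-pyridyl member's backwards add up to an exchange, whose energy is the (trimethylsilyl)methyl member's reaction energy less the 4-pyridyl member's.

On going from electronic energy to free energy the reaction energy of the 4-pyridyl member shifts by -1.5 kcal/mol, the one of the (trimethylsilyl)methyl member by -1.1 kcal/mol; that takes the difference from -2.6 kcal/mol to -2.2 kcal/mol: a change of 0.4 kcal/mol.

Within the class (368 counted pairs from 264 reactions), the median sizes are 1.4 kcal/mol for the shift of a reaction energy and 0.4 kcal/mol for the change of a difference; in eight pairs out of ten the change stays at 0.7 kcal/mol or less; ranking is possible in electronic energy for 303 pairs: in free energy the ranking comes out the same in 290, opposite in none, too close to call in 13; this pair is part of that count.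

Looking ahead to the next pair of this class, carry the difference in electronic energy over unchanged; eight times out of ten the difference in free energy lies within 0.7 kcal/mol of that; the ranking is kept in 290 of 303 ranked pairs; for a single reaction energy the median shift is 1.4 kcal/mol, two times the difference's 0.4 kcal/mol or more; agreement between the two settings is counted; the accuracy of the harmonic treatment is a separate matter.

In this pair the difference changes by 0.4 kcal/mol, within the rule's 0.7 kcal/mol; in electronic energy as in free energy, the lower reaction energy belongs to the (trimethylsilyl)methyl member.

How often such an estimate holds was counted on some computed cases of the class; for further cases it may hold less often.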